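The forecaster could see the structures and the bonds that change, and it could see no energy, length or other number of the calculation. The step as drawn is `FC(F)(F)OC[C:5]#[CH:1].Cl[B:9](Cl)[Cl:7]>>FC(F)(F)OC/[C:5](=[CH:1]/[B:9](Cl)Cl)[Cl:7]`. As drawn, from left to right, this step is a haloboration of an alkyne, boron and the halogen adding to one side over four centres. Partner A is `[CH:1]#[C:5]COC(F)(F)F`, which bears C1 and C5, and partner B is `Cl[B:9](Cl)[Cl:7]`, which bears Cl7 and B9. In the drawing, C1 is the terminal carbon of the triple bond and bears one hydrogen, while C5 is the internal carbon and bears the trifluoromethoxymethyl group. Boron starts with three chlorines, and Cl7 is one of them. C1-B9 and C5-Cl7 form and B9-Cl7 breaks, so boron ends on C1 and Cl7 ends on C5.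

The forecaster pictured the empty orbital on boron taking the pi electrons of the alkyne at C1. Positive charge was expected to build at C5 while Cl7 slid across from boron. The forecaster reasoned that the height of the barrier from the complex would depend on how well C5 could bear that charge. The forecaster judged that the trifluoromethoxymethyl group would give poor support to C5, and that it would raise the barrier relative to an alkyl-substituted alkyne. The forecaster expected boron to have committed to C1 by the saddle point, with C1-B9 already drawn in. C5-Cl7 was expected to remain long, with the chlorine still largely attached to boron. The forecaster concluded that one bond advanced and another only beginning would place the transition state in the middle of the path.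

The energies come next. Barriers are counted from the complex of the two partners; unless something else is named they are given in electronic energy, in the gas phase, at ωB97M-V/def2-TZVP//B3LYP-D3(BJ)/def2-SVP. Keeping the structures of the saddle point and of the minima on both sides as B3LYP-D3(BJ)/def2-SVP gave them, the barrier in electronic energy above the complex of the two partners in the gas phase is 20.3 kcal/mol at B3LYP-D3(BJ)/def2-SVP, 24.2 kcal/mol at M06-2X/6-311+G(d,p), 17.6 kcal/mol at PBE0-D3(BJ)/def2-TZVP, 23.1 kcal/mol at ωB97X-D/def2-TZVP and 22.3 kcal/mol at ωB97M-V/def2-TZVP. The blind forecast of 20.0 kcal/mol for the barrier in electronic energy above the complex of the two partners at ωB97M-V/def2-TZVP//B3LYP-D3(BJ)/def2-SVP in the gas phase was 2.3 kcal/mol too low. Across the whole step the calculation gives a reaction energy in electronic energy between the minima at the two ends of the path at ωB97M-V/def2-TZVP//B3LYP-D3(BJ)/def2-SVP in the gas phase that comes to -17.3 kcal/mol. Reaching the saddle point costs each partner a change of shape, and the electronic distortion energy of partner B at B3LYP-D3(BJ)/def2-SVP in the gas phase, 28.7 kcal/mol, is larger than that of partner A, 14.7 kcal/mol. Against that cost stands an electronic interaction energy of -29.5 kcal/mol between the two distorted partners at the transition state at B3LYP-D3(BJ)/def2-SVP in the gas phase. For the two frontier pairings of the partners, the gap from the HOMO of partner A to the LUMO of partner B at B3LYP-D3(BJ)/def2-SVP, 6.5 eV, is smaller than the gap from the HOMO of partner B to the LUMO of partner A at B3LYP-D3(BJ)/def2-SVP, 8.6 eV.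

The geometry of the saddle point comes next, beginning at the boron end. The optimised structure has a C1-B9 distance of 1.70 Å at the transition state. The forecast of 2.00 Å for C1-B9 was 0.30 Å too long. Across the ring of reacting atoms, the chlorine contact to carbon stands at a C5-Cl7 distance of 2.48 Å. The forecast of 2.50 Å for C5-Cl7 was 0.02 Å too long, which counts as a hit. For the bond that breaks, the saddle point has a B9-Cl7 distance of 1.94 Å, and the starting structure has a B9-Cl7 distance of 1.76 Å at the reactant end of the path.

How far has each bond travelled at that point? By bond order is meant the Wiberg bond order in the IAO basis, by charge the IAO charge, at B3LYP-D3(BJ)/def2-SVP. The saddle point carries C1-B9 with a bond order of 0.65 at the transition state and C5-Cl7 with a bond order of 0.21. Its remaining two bond orders are B9-Cl7 with a bond order of 0.79 and C1-C5 with a bond order of 2.20. Counted as progress along the step, C1-B9 has covered 61% of the way to its product bond order, C5-Cl7 has covered 20% of the way to its product bond order and B9-Cl7 has covered 34% of the way to its product bond order. The three forming and breaking bonds have made 38% of their change in bond order on average. The blind forecast that the transition state would be central does not hold: the saddle point is early.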